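`C[C:4]#[N+:7][CH2-:9].O=[N+]([O-])/[CH:8]=[CH:3]/C1CC1`

Three groups stand on or next to the reacting atoms: a methyl group on C4, a nitro group on C8 and a cyclopropyl ring on C3, while C9 is a methylene end and C3 and C8 carry one hydrogen each. The step is drawn as `C[C:4]#[N+:7][CH2-:9].O=[N+]([O-])/[CH:8]=[CH:3]/C1CC1>>C[C:4]1=[N:7][CH2:9][C@H:8]([N+](=O)[O-])[C@H:3]1C1CC1`. As drawn, from left to right, this step is a 1,3-dipolar cycloaddition of a nitrile ylide to an alkene.

In the nitrile ylide `[CH2-:9][N+:7]#[C:4]C`, C4 is triply bonded to N7, which bears a formal positive charge, and N7 is singly bonded to C9, which bears a formal negative charge. The other reactant, `O=[N+]([O-])/[CH:8]=[CH:3]/C1CC1`, is a nitroalkene in which C3 and C8 are joined by a double bond, with the nitro group and the cyclopropyl ring drawn trans across it. The product, `C[C:4]1=[N:7][CH2:9][C@H:8]([N+](=O)[O-])[C@H:3]1C1CC1`, is a single molecule with a five-membered ring of C4, N7, C9, C8 and C3, and it carries neither of the formal charges of the ylide. Two new bonds appear on the product side, C4-C3 and C9-C8. C3-C8 drops to a single bond. Between C4 and N7, the triple bond of the ylide is drawn as a double bond in the ring. No pair of atoms bonded on the reactant side is drawn apart on the product side. C3 and C8 are stereocentres in the product, each with its configuration drawn.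

By reaction energy is meant the difference between the separate, relaxed molecules of the two sides; all energies are electronic energies in the gas phase; both levels are run on one set of geometries, from B3LYP-D3(BJ)/def2-SVP. This step's reaction energy reads -70.4 kcal/mol at B3LYP-D3(BJ)/def2-SVP and -65.0 kcal/mol at B3LYP-D3(BJ)/def2-TZVP; the shift is +5.4 kcal/mol. In this class, with 262 steps counted, the same change of level shifts the reaction energy by +4.9 kcal/mol in the median, by +4.1 kcal/mol to +5.8 kcal/mol in eight of ten; this step is among those counted and lies inside that span. With a further step of this class in hand, the class's rule gives that step's reaction energy at B3LYP-D3(BJ)/def2-TZVP as the one at B3LYP-D3(BJ)/def2-SVP plus 4.9 kcal/mol, give or take 0.9 kcal/mol (how far that span reaches from its median); what the margin covers is the shift's spread among the counted steps, not the error of either level. Worked on this step, -70.4 kcal/mol plus 4.9 kcal/mol makes -65.5 kcal/mol; at B3LYP-D3(BJ)/def2-TZVP the calculation gives -65.0 kcal/mol, a gap of 0.5 kcal/mol, inside the margin. B3LYP-D3(BJ)/def2-TZVP puts this step's reaction energy too high: on the same geometries ωB97M-V/def2-TZVP gives -78.0 kcal/mol.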